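Take one diene and one dienophile: in how many ways can they join, and how far apart do those ways lie?

Look at the diene, `Cl[C:3]1=[CH:2][CH:1]=[CH:8]C1`. Its five-membered ring carries chlorine on C3. C3 and C8 are the two ends of the diene, with C2 and C1 between them. Now the dienophile, `COC(=O)[C:7](F)=[CH2:5]`: C7 bears the fluorine and the ester group, and C5 is a methylene end.

Two bonds form, and there are two ways to pair the ends. On the ortho paths, C3-C7 and C8-C5 form. On the meta paths, C3-C5 and C8-C7 form. Either way, C2-C1 rises to a double bond, while C3-C2, C1-C8 and C5-C7 each drop to a single bond. Each pairing can also close exo or endo, and that makes four paths, each with a ring of six reacting atoms at its transition state. Here they are: the exo ortho path, `Cl[C:3]1=[CH:2][CH:1]=[CH:8]C1.COC(=O)[C:7](F)=[CH2:5]>>COC(=O)[C@@:7]1(F)[C@@:3]2(Cl)C[C@H:8]([CH:1]=[CH:2]2)[CH2:5]1`; the exo meta path, `Cl[C:3]1=[CH:2][CH:1]=[CH:8]C1.COC(=O)[C:7](F)=[CH2:5]>>COC(=O)[C@:7]1(F)[C@@H:8]2C[C@@:3](Cl)([CH:2]=[CH:1]2)[CH2:5]1`; the endo meta path, `Cl[C:3]1=[CH:2][CH:1]=[CH:8]C1.COC(=O)[C:7](F)=[CH2:5]>>COC(=O)[C@@:7]1(F)[C@@H:8]2C[C@@:3](Cl)([CH:2]=[CH:1]2)[CH2:5]1`; and the endo ortho path, `Cl[C:3]1=[CH:2][CH:1]=[CH:8]C1.COC(=O)[C:7](F)=[CH2:5]>>COC(=O)[C@@:7]1(F)[C@:3]2(Cl)C[C@@H:8]([CH:1]=[CH:2]2)[CH2:5]1`.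

What is open? At each transition state, how far have the two new bonds come? How high is each barrier? What sets the four transition states apart?

You need two conventions before you follow any path. For the bonds, the bond orders are of Wiberg's kind, in the IAO basis, at B3LYP-D3(BJ)/def2-SVP. For the heights, barriers are counted from the separated molecules; unless something else is named they are given in electronic energy, in the gas phase, at ωB97M-V/def2-TZVP//B3LYP-D3(BJ)/def2-SVP.

Start with the exo ortho path. Here C3-C7 has covered 24% of the way to its product bond order at the transition state of the exo ortho path, and C8-C5 has covered 49% of the way to its product bond order. How high does that structure stand? The calculation finds a barrier on the exo ortho path of 13.4 kcal/mol in electronic energy above the separated molecules at ωB97M-V/def2-TZVP//B3LYP-D3(BJ)/def2-SVP in the gas phase.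

Go on to the exo meta path, where the pairing of the ends has changed. Now C3-C5 has covered 45% of the way to its product bond order at the transition state of the exo meta path, and C8-C7 has covered 30% of the way to its product bond order. The optimised structure has a barrier on the exo meta path of 13.8 kcal/mol in electronic energy above the separated molecules at ωB97M-V/def2-TZVP//B3LYP-D3(BJ)/def2-SVP in the gas phase.

Keep the meta pairing and turn to the endo meta path. Here C3-C5 has covered 45% of the way to its product bond order at the transition state of the endo meta path, and C8-C7 has covered 30% of the way to its product bond order. For this structure you meet a barrier on the endo meta path of 14.7 kcal/mol in electronic energy above the separated molecules at ωB97M-V/def2-TZVP//B3LYP-D3(BJ)/def2-SVP in the gas phase.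

That leaves the endo ortho path. On this one C3-C7 has covered 25% of the way to its product bond order at the transition state of the endo ortho path, and C8-C5 has covered 49% of the way to its product bond order. Its saddle point comes to a barrier on the endo ortho path of 14.5 kcal/mol in electronic energy above the separated molecules at ωB97M-V/def2-TZVP//B3LYP-D3(BJ)/def2-SVP in the gas phase.

Now set the two exo paths side by side. The barrier in electronic energy above the separated molecules at ωB97M-V/def2-TZVP//B3LYP-D3(BJ)/def2-SVP in the gas phase of the exo meta path and that of the exo ortho path lie 0.4 kcal/mol apart, which counts as about the same. The exo ortho path and the exo meta path lie too close to name a winner.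

What about the two endo paths? Take the endo meta path first: from the endo meta path to the exo ortho path the barrier in electronic energy above the separated molecules at ωB97M-V/def2-TZVP//B3LYP-D3(BJ)/def2-SVP in the gas phase goes down by 1.3 kcal/mol, from 14.7 kcal/mol to 13.4 kcal/mol. Then the endo ortho path: from the exo ortho path to the endo ortho path the barrier in electronic energy above the separated molecules at ωB97M-V/def2-TZVP//B3LYP-D3(BJ)/def2-SVP in the gas phase goes up by 1.1 kcal/mol, from 13.4 kcal/mol to 14.5 kcal/mol. Across the four paths you have a range of 1.3 kcal/mol between the lowest and the highest value of the barrier in electronic energy above the separated molecules at ωB97M-V/def2-TZVP//B3LYP-D3(BJ)/def2-SVP in the gas phase in the series.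

What sets the transition states apart? Ask how evenly the two new bonds grow at each one. In rising order of the synchronicity at the transition state: the exo ortho path, 0.66, and the endo ortho path, 0.67, about the same; the endo meta path, 0.80, and the exo meta path, 0.80, about the same.

On the ortho paths, which new bond has come further? C8-C5 is further along than C3-C7 at the transition state of the exo ortho path, and C8-C5 is further along than C3-C7 at the transition state of the endo ortho path.

Where along the way do these saddle points stand? The transition state is early in all four paths.

And the products at the far side of each path? In rising order of the reaction energy in electronic energy between the separate, relaxed molecules of the two sides at ωB97M-V/def2-TZVP//B3LYP-D3(BJ)/def2-SVP in the gas phase: the exo meta path, -33.4 kcal/mol, and the endo meta path, -33.2 kcal/mol, and the exo ortho path, -32.7 kcal/mol, about the same; the endo ortho path, -31.6 kcal/mol.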